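Notes to self, reading the drawing. In `c1ccc([C:9]2=[CH:7][CH2:6]C[CH2:4]2)nc1` a pyridine ring, joined through the carbon next to its nitrogen, sits on C9, one end of the ring double bond C9-C7. The five-membered ring is a cyclopentene, and the reacting carbons are C4 and C6, both methylene groups: C4 stands next to the pyridine-bearing C9, and C6 stands next to C7, which carries one hydrogen and no substituent. The right side is `c1ccc([C:9]2=[CH:4]C[CH:6]=[CH:7]2)nc1`, a cyclopentadiene carrying the pyridine ring, plus `[H][H]`, free dihydrogen. The step drawn here, read from left to right, is a loss of dihydrogen from a five-membered ring (a 1,4-elimination across the ring).

One molecule stands on the left and two stand on the right. H4 sits on C4 and H6 sits on C6, and no bond joins these two carbons: one unlabelled ring carbon lies between them. The H4-C4 bond breaks, the C6-H6 bond breaks, and H4-H6 forms, a new bond between hydrogens that started on separate carbons. In the ring, C9-C7 drops to a single bond, C4-C9 rises to a double bond and C7-C6 rises to a double bond. C4 and C6 end as double-bond carbons with one hydrogen apiece, and C9-C7 is the single bond linking the two double bonds of the diene.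

Each reaction energy is the difference between the separate, relaxed molecules of the two sides: what the product side has, less what the reactant side has; the level is B3LYP-D3(BJ)/def2-SVP in the gas phase, for geometries and harmonic frequencies too; in this class one molecule becomes two; 298.15 K, every species an ideal gas at 1 atm. This step's reaction energy is 33.1 kcal/mol in electronic energy and 17.1 kcal/mol in free energy: a correction of -16.0 kcal/mol. -8.9 kcal/mol is the entropy term by itself: splitting one molecule into two trades vibration for translation and rotation; the rest of the correction, -7.1 kcal/mol, is zero-point energy and thermal enthalpy. Taking every class together, over 8,144 computed steps in which one molecule becomes two, none larger than 24 non-hydrogen atoms, the median correction is -15.1 kcal/mol, four in five from -17.1 kcal/mol to -13.3 kcal/mol; where no class is known, take 15.1 kcal/mol off the electronic reaction energy and keep a margin of 2.0 kcal/mol. That margin comes from the steps counted, most of which lose a small molecule, and does not hold for every class: many steps that split a molecule take off about 18 kcal/mol. In this class by itself 210 steps are counted: a median correction of -14.7 kcal/mol, with four in five from -15.8 kcal/mol to -14.0 kcal/mol; this step lies under that range. To estimate the reaction energy in free energy of a further step of this class, take 14.7 kcal/mol off its electronic reaction energy and allow 1.1 kcal/mol, as far as that range reaches from the median; the margins told here describe the correction's spread, not the reaction energy's accuracy. On this step, by the count of molecules alone, 33.1 kcal/mol less 15.1 kcal/mol gives 18.0 kcal/mol, 0.9 kcal/mol from the computed 17.1 kcal/mol: inside the count's margin of 2.0 kcal/mol. Worked with the class's median, 33.1 kcal/mol less 14.7 kcal/mol comes to 18.4 kcal/mol, 1.3 kcal/mol from the computed 17.1 kcal/mol, outside the class's margin of 1.1 kcal/mol; here the coarser rule comes nearer.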